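How high is the barrier when the alkene held on this cobalt hydride takes up its hydrogen? The step is drawn as `[CoH:4]<-1(<-[P:5](C)(C)C)(<-[CH2:1]=[CH:3]1Cc1cc2[nH]c(=O)c(oc2c(c1)OC)=O)(<-[C-]#[O+])<-[C-]#[O+]>>[Co:4](<-[P:5](C)(C)C)(<-[C-]#[O+])([C@@H:3](Cc1cc2c(oc(=O)c([nH]2)=O)c(c1)OC)[CH3:1])<-[C-]#[O+]`. What happens here is an insertion of an alkene into a cobalt-hydrogen bond that gives the branched alkyl. C1-H4 forms, and Co4-H4 and Co4-C1 pass into an agostic contact. Arrows in the drawing mark ligand atoms that lend electrons to the metal, and arrows from neighbouring carbons stand together for one side-on hold. The ligands of Co4 at the start include trimethylphosphine and two carbon monoxide ligands. At the outset Co4 also carries H4 and the alkene C1-C3, and at the finish it carries C3 as a secondary alkyl whose C1 has become a methyl group containing the former H4. C3 further bears a methylene group that leads to a benzene ring with a methoxy group, and that ring is fused to a six-membered ring of nitrogen, oxygen and two carbonyl carbons. On Co4, P5 starts beside H4, and at the end it still stands beside H4. At the start the alkene is already lined up with the bond from Co4 to H4. At the end H4 and C1 are held by Co4 in an agostic contact that is not drawn. The energies and geometries were computed with OrbMol v2, which is a neural network potential; OrbMol v2 imitates ωB97M-V/def2-TZVPD, and a small network trained at this level on like steps corrected geometries and energies alike. The complex was computed as a singlet throughout. The other steps of the cycle were not computed. One arrangement of the ligands was computed. No other reactive group of the molecule was examined.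

The forecaster was given the drawing, the kind of step, the method and a note on the starting form, but no number. The forecaster read the metal as a saturated, electron-rich hydride, with the phosphine a strong donor and the carbonyl ligands keeping back-donation to the alkene moderate. It reasoned that the alkene was held fairly weakly, that the hydride was quite mobile and that little reorganisation was needed, and it expected a low barrier. It judged that barrier somewhat above that of an all-carbonyl analogue, because H4 had to reach the terminal C1 while C3, with its bulky benzylic substituent, tightened onto Co4 among the phosphine and carbonyl ligands and added some strain. It treated the large fused heterocycle as remote, acting mainly through its bulk. For the formally unsaturated secondary alkyl it expected a neighbouring carbon-hydrogen bond, probably on the new methyl group containing H4, to donate into the vacant site as an agostic contact and to win back much of the lost stabilisation. It reasoned that the bonds gained and lost left the energy change near neutral, and it committed to a slightly downhill step. It expected a fairly central, slightly early saddle point, with the hydrogen staying near the metal, Co4-H4 stretched only modestly and C1-H4 still long.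

The zero is the starting form, with gas-phase electronic energy. The computation yields a 4.3 kcal/mol barrier. One initial conformer stands behind the barrier. The second minimum sits 5.4 kcal/mol below the first, with a return barrier of 9.7 kcal/mol. Zero-point energy is left out of the electronic energies, and a hydrogen moves in this step. The distances and angles trace the path of the hydrogen and the carbons around the metal. At the top C1-H4 is 1.62 Å, at the finish 1.16 Å. At the top Co4-H4 is 1.50 Å; it is 1.48 Å at the outset and 1.76 Å at the finish. Co4-C1 measures 2.11 Å at the top, against 2.19 Å at the outset and 2.20 Å at the finish. C3-C1 is 1.36 Å at the outset, 1.40 Å at the top and 1.51 Å at the finish. Co4-C3 goes from 2.07 Å at the top to 1.94 Å at the finish. The angle Co4-H4-C1 is 85° at the top. The angle C3-Co4-H4 is 88° at the top. The forecast can now be set against these readings, energies first. For the barrier the forecast stood at 7.0 kcal/mol, 2.7 kcal/mol too high. For end minus start the forecast stood at -2.0 kcal/mol, 3.4 kcal/mol too high. The geometry of the saddle point comes next. On C1-H4 in the transition structure the forecaster offered 1.68 Å, which is 0.06 Å too long. The forecast of 1.53 Å for Co4-H4 at the transition state was 0.03 Å too long. The calculation did not choose which carbon ends on cobalt; the drawing set it.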